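Question: in the step `Br[C:5]#[N+:9][O-:4].CN(C)C(=O)[C:1](C)=[CH2:3]>>CN(C)C(=O)[C@@:1]1(C)[O:4][N:9]=[C:5](Br)[CH2:3]1`, which bonds change between which labelled atoms, and what barrier does the step have?

A bromine atom sits on C5 of the first reactant, where C5 is triple-bonded to N9 and N9 carries O4, with a formal positive charge on N9 and a formal negative charge on O4. In the second reactant, the alkene carbon C1 bears a methyl group and a dimethylamide group, and the other alkene carbon, C3, is a methylene end.

The step drawn here, read from left to right, is a 1,3-dipolar cycloaddition of a nitrile oxide to an alkene.

Two bonds form, C5-C3 and O4-C1. C3-C1 drops to a single bond, and the triple bond C5-N9 is drawn as a double bond on the product side. The product `CN(C)C(=O)[C@:1]1(C)[CH2:3][C:5](Br)=[N:9][O:4]1` is a five-membered ring of O4, N9, C5, C3 and C1, with the formal charges gone from N9 and O4 and with C1 a stereocentre as drawn.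

A solvent model enters by single points alone, on the geometries optimised in the gas phase; the zero of every barrier is the separated molecules; the level is B3LYP-D3(BJ)/def2-SVP throughout, and the kind of energy is electronic. For this step a barrier of 5.2 kcal/mol in the gas phase stands beside one of 6.3 kcal/mol in a conductor-like polarizable continuum model of toluene: the change of medium shifts the barrier by +1.1 kcal/mol. In the class as counted, 1,540 steps, this change of medium moves the barrier by +0.9 kcal/mol in the median; +0.5 kcal/mol to +1.5 kcal/mol covers eight of ten steps; this step belongs to those counted and lies within that span. If a further step of this class is in question, its barrier in the gas phase plus 0.9 kcal/mol stands for the one in the conductor-like model of toluene, the margin being 0.6 kcal/mol (so far does the span reach from its median); that margin is on the change of medium alone; the margin of this class is larger than half of its median shift (0.6 kcal/mol against 0.9 kcal/mol): in eight of ten counted steps the barrier shifts the same way, by +0.5 kcal/mol at one end and +1.5 kcal/mol at the other. On the present step 5.2 kcal/mol plus 0.9 kcal/mol comes out at 6.1 kcal/mol; in the conductor-like model of toluene the calculation finds 6.3 kcal/mol; the two lie 0.2 kcal/mol apart, inside the margin; the barrier in the gas phase, left as it is, lies 1.1 kcal/mol from the value computed in the conductor-like model of toluene.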